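The ethyl member is drawn as `CCc1ccc[n:5][c:2]1[N:1]=[N+:3]=[N-:6]>>CCc1ccc[n:5]2[c:2]1[n:1][n:3][n:6]2` and the 3-furyl member as `c1cc(-c2ccoc2)[c:2]([N:1]=[N+:3]=[N-:6])[n:5]c1>>c1cc(-c2ccoc2)[c:2]2[n:1][n:3][n:6][n:5]2c1`. The two reactions shown share their class: either one, taken from left to right as drawn, is an azide-tetrazole ring closure.

A single group is exchanged between the two reactions: the ethyl member bears an ethyl group where the 3-furyl member bears a 3-furyl group. On the left-hand side of each reaction stands a pyridine ring with an azide group on C2, the ring carbon bonded to the ring nitrogen N5. The azide chain runs N1, N3, N6, with N1 on C2, a formal positive charge on N3 and a formal negative charge on N6. On the right-hand side of each stands a fused bicycle that carries no formal charges: a five-membered ring of four nitrogens and one carbon shares an edge with the six-membered ring. In both members the new bond is N5-N6, which closes the ring through C2, N1, N3, N6 and N5. C2-N1, single on the left-hand side, gains double-bond character. No bond between two atoms is gone. The ethyl group is joined by its methylene carbon, and the 3-furyl group by a carbon of the furan ring, to the ring carbon next to C2, on both sides of each reaction.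

Reactants and products keep the structures optimised at B3LYP-D3(BJ)/def2-SVP, at whichever level their energy is computed; reaction energies are ranked with their signs, the more negative being the lower, and not ranked at 1.0 kcal/mol or less apart; gas phase and electronic energy are common to the four reaction energies; one definition serves both members: right-hand side less left-hand side, taken between the reactant and the product, each at its lowest located minimum. The reaction energies at B3LYP-D3(BJ)/def2-SVP are -0.3 kcal/mol (the ethyl member) and -2.3 kcal/mol (the 3-furyl member); the 3-furyl member's reaction energy is the lower of the two, by 2.0 kcal/mol. The ethyl member's reaction energy at B3LYP-D3(BJ)/def2-TZVP amounts to -0.4 kcal/mol, the 3-furyl member's to -2.2 kcal/mol: the 3-furyl member is lower in reaction energy by 1.8 kcal/mol. The 3-furyl member's reaction energy less the ethyl member's equals the energy of an exchange on paper, in which the 3-furyl member's reaction runs forwards and the ethyl member's backwards. The step from B3LYP-D3(BJ)/def2-SVP to B3LYP-D3(BJ)/def2-TZVP changes the reaction energy of the ethyl member by -0.1 kcal/mol and that of the 3-furyl member by +0.1 kcal/mol; the difference reads -2.0 kcal/mol at B3LYP-D3(BJ)/def2-SVP and -1.8 kcal/mol at B3LYP-D3(BJ)/def2-TZVP and so changes by 0.2 kcal/mol. For 447 counted pairs from 391 reactions of the class, a pair's difference changes by a median of 0.1 kcal/mol, against 0.1 kcal/mol for a reaction energy alone, both as sizes; in eight pairs out of ten the change is 0.3 kcal/mol or less; 162 pairs can be ranked at B3LYP-D3(BJ)/def2-SVP, and at B3LYP-D3(BJ)/def2-TZVP the ranking is unchanged in 153, reversed in none and lost, as too close, in 9; the pairs counted for the class include this pair. If a further pair from the class is to be judged, carry the difference at B3LYP-D3(BJ)/def2-SVP over unchanged; eight times out of ten the difference at B3LYP-D3(BJ)/def2-TZVP lies within 0.3 kcal/mol of that; the lower member stays the lower in 153 of 162 pairs that can be ranked; single reaction energies are shifted no more than differences in this class: 0.1 kcal/mol against 0.1 kcal/mol in the median; the 0.3 kcal/mol reflects how the differences scatter, not how accurate either level is. This pair's own difference changes by 0.2 kcal/mol between the two settings, within the rule's 0.3 kcal/mol; and the 3-furyl member keeps the lower reaction energy from B3LYP-D3(BJ)/def2-SVP to B3LYP-D3(BJ)/def2-TZVP.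

How often such an estimate holds was counted on some computed cases of the class; for further cases it may hold less often.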